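In `[H]/N=[C:7](\[O:3]C)[C:6](C)(C)[C:4]#N>>C[C:6](C)=[C:7]=N.C[O:3][C:4]#N`, O3-C4 has to be made, and C6-C4 and C7-O3 have to be broken. This step is classed by the bonds that change in it: a carbon-oxygen bond forms, a carbon-carbon bond breaks, a carbon-oxygen bond breaks and a carbon-carbon single bond becomes a double bond; the other members are steps that start from one molecule, taken from two public data sets and computed anew, that share this pattern. Of a structure only the changing bonds, and which of them have an atom in common, decide on membership; 10 non-hydrogen atoms is the largest member's size. The reactant `[H]/N=[C:7](\[O:3]C)[C:6](C)(C)[C:4]#N` is a methyl imidate. C7 carries three groups: a nitrogen joined to it by a double bond and bearing one hydrogen, the methoxy oxygen O3, and C6. C6 is a quaternary carbon, bonded to two methyl groups, to C7 and to C4, and C4 is the carbon of a cyano group, triply bonded to its nitrogen. The cyano group on C6 and the methoxy group on C7 stand on neighbouring carbons, joined by C6-C7. At the saddle point the reacting atoms C4, O3, C7 and C6 form a ring of four atoms. One molecule gives two. O3-C4 is the new bond of `C[O:3][C:4]#N`, methyl cyanate, in which C4 bears O3 in place of C6. C6-C7 rises to a double bond in `C[C:6](C)=[C:7]=N`, a ketenimine, in which C7 bears two double bonds, one to C6 and one to nitrogen, and has lost its oxygen, while C6 has lost its cyano group. Geometries from B3LYP-D3(BJ)/def2-SVP; on them electronic energies in the gas phase, barriers from the minimum at the reactant end of the path. At B3LYP/def2-SVP this step's barrier is 78.9 kcal/mol, at B3LYP-D3(BJ)/def2-SVP 79.1 kcal/mol: a move by +0.2 kcal/mol. In its class, 343 steps computed alike, the same change comes to -0.1 kcal/mol in the median and to between -0.8 kcal/mol and +0.4 kcal/mol in eight of ten: this step lies inside that span. In the median the class hardly moves, by -0.1 kcal/mol: what matters is the allowance; what carries over to a next step computed alike is the barrier at B3LYP/def2-SVP plus the class's median, with an allowance of 0.7 kcal/mol, as an estimate of the barrier at B3LYP-D3(BJ)/def2-SVP: of the steps counted, eight of ten or more bear that out. This step itself: 78.9 kcal/mol at B3LYP/def2-SVP against 79.1 kcal/mol at B3LYP-D3(BJ)/def2-SVP, 0.2 kcal/mol apart; with the median added 78.8 kcal/mol, 0.3 kcal/mol apart: within the allowance; here the barrier at B3LYP/def2-SVP taken as it is lies nearer than the sum. This step is one of the 343 steps counted.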